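`[CuH:3]<-1(<-[CH2:2]=[CH:1]1C(N(c1ccccc1)Cc1c(OC)c2ccoc2c(c1)OC)=O)<-[C:4]1N(c2c(cccc2C)C)C=CN1c1c(C)cccc1C`

I begin at the metal. Cu3 holds a hydrogen, H3. It holds the alkene carbons C1 and C2. It also holds the carbene carbon C4. Here is the whole step: `[CuH:3]<-1(<-[CH2:2]=[CH:1]1C(N(c1ccccc1)Cc1c(OC)c2ccoc2c(c1)OC)=O)<-[C:4]1N(c2c(cccc2C)C)C=CN1c1c(C)cccc1C>>[Cu:3](<-[C:4]1N(C=CN1c1c(C)cccc1C)c1c(C)cccc1C)[C@H:1]([CH3:2])C(=O)N(c1ccccc1)Cc1cc(OC)c2c(c1OC)cco2`. Arrows in the drawing mark atoms through which ligands lend electrons to the metal, and neighbouring carbons with arrows are held side-on as one unit. At the start Cu3 carries a dixylyl imidazolylidene carbene. C4 sits between the ring nitrogens of that carbene.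

Now the alkene. C2 is its end carbon, a methylene group at the start. C1 carries one hydrogen and an amide carbonyl. The amide nitrogen bears a phenyl group and a dimethoxybenzofuranylmethyl group. In that benzofuran, a furan ring is fused to a benzene ring.

The step is the shift of a hydride from copper to the end carbon of a bound alkene. I read the two sides of the drawing against each other. As the drawing has it, C2-H3 forms, and Cu3-H3 and Cu3-C2 break. On the end side, Cu3 holds C1 and C4. C2 is now a methyl group on C1. C1 carries copper, that methyl group, one hydrogen and the amide carbonyl.

Two questions come first. Is the opposite addition in view? The direction of addition was set by the drawing and not found by the calculation, and the direction with Cu3 on C2 is not told here. Does another part of the molecule react? No other reactive group of the molecule was tried.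

I need my tools for the path. The origin of both geometries and energies is the neural network potential OrbMol v2; OrbMol v2 aims to copy ωB97M-V/def2-TZVPD; a small network taught at that level on similar steps corrected energies and geometries alike. Which spin state do I take? All three points were computed with paired spins, as a singlet.

Now I walk along the path. How near does H3 come to its new partner? At the transition state C2-H3 reads 1.70 Å. Does H3 stay on copper until then? Cu3-H3 is 1.55 Å in the first minimum and 1.56 Å at the saddle. Does Cu3 still hold C2 at that point? In the first minimum Cu3-C2 is 2.00 Å, at the saddle point 1.99 Å. Does the alkene link stretch? In the first minimum C1-C2 is 1.39 Å, at the saddle point 1.44 Å. Does the carbene stay on the metal? Cu3-C4 measures 1.92 Å at the saddle. What about the second minimum? Bond lengths at the end are left out, as too few were checked.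

Now I turn to the energies. The measure is gas-phase electronic energy, from the starting form. The step climbs over a 7.1 kcal/mol barrier. The path was traced from a single initial conformer. From the second minimum I read a return barrier of 32.8 kcal/mol. How far down does the path end? The end lies 25.7 kcal/mol below the start. I add one last note. Electronic energies contain no zero-point energy, while a hydrogen moves in this step.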